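`N/[CH:9]=[CH:5]/[CH:2]=[O:6]`

An amino group and a hydrogen sit on C9, and an aldehyde group, C2 with its oxygen O6, sits next to C5 in `N/[CH:9]=[CH:5]/[CH:2]=[O:6]>>N[CH:9]1[O:6][CH:2]=[CH:5]1`. Sorted by what happens to the bonds, this step stands with steps that start from one molecule, from a public data set, recomputed alike, in which likewise a carbon-oxygen bond forms, a carbon-carbon single bond becomes a double bond, a carbon-carbon double bond becomes a single bond and a carbon-oxygen double bond becomes a single bond. Of a structure only the changing bonds, and which of them have an atom in common, decide on membership; 9 non-hydrogen atoms is the largest member's size. The reactant `N/[CH:9]=[CH:5]/[CH:2]=[O:6]` is an open chain of five non-hydrogen atoms: the amino nitrogen, C9, C5, C2 and O6. A double bond joins C9 to C5, and C5 bears one hydrogen and is joined by a single bond to C2. C2 bears one hydrogen and holds O6 by a double bond. Neither structure carries a formal charge, and the two are isomers. C9 and O6 stand at the two ends of the stretch of four atoms, unbonded in the reactant, and in this step the new bond C9-O6 forms. C9-C5 drops to a single bond, C2-C5 rises to a double bond, and C2-O6 drops to a single bond. The product `N[CH:9]1[CH:5]=[CH:2][O:6]1` is a four-membered ring with C2-C5 as its one double bond and O6 as a ring oxygen. C9 is now a saturated ring carbon bearing the amino group, a hydrogen, O6 and C5. Electronic energies in the gas phase, barriers from the minimum at the reactant end of the path; both levels on geometries from B3LYP-D3(BJ)/def2-SVP. This step's barrier is 37.9 kcal/mol at M06-2X/def2-TZVP and 35.7 kcal/mol at ωB97M-V/def2-TZVP: it moves by -2.2 kcal/mol. That move has a median of -2.5 kcal/mol in its class (123 steps computed alike) and runs from -3.0 kcal/mol to -2.0 kcal/mol in eight of ten: this step lies inside that span. Take the barrier at M06-2X/def2-TZVP of a next step computed alike and add the median of its class; the barrier at ωB97M-V/def2-TZVP should lie within 0.5 kcal/mol of that: in the class itself that held for eight of ten or more of the steps. Two distances for this step: 2.2 kcal/mol between its barriers at M06-2X/def2-TZVP and at ωB97M-V/def2-TZVP as they stand, 0.3 kcal/mol once the median is added (35.4 kcal/mol): the latter is within the allowance. This step belongs to the 123 steps counted.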